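`C/[C:6]([C:3](N)=[O:9])=[CH:1]\N`

As drawn, the reactant carries an amino group and one hydrogen on C1, and a methyl group and the amide carbon C3 on C6, with C1 and C6 joined by a double bond; C3 bears a second amino group and the carbonyl oxygen O9. The step as drawn is `C/[C:6]([C:3](N)=[O:9])=[CH:1]\N>>C[C:6]1=[C:3](N)[O:9][C@H:1]1N`. Sorted by what happens to the bonds, this step stands with steps that start from one molecule, from a public data set, recomputed alike, in which likewise a carbon-oxygen bond forms, a carbon-carbon single bond becomes a double bond, a carbon-carbon double bond becomes a single bond and a carbon-oxygen double bond becomes a single bond. In the steps of one class the same bonds change and the same ones share an atom; the members have at most 9 non-hydrogen atoms. The reactant is a single open-chain molecule, a primary amide. C3 stands between O9 and C6, and C6 stands between C3 and C1, which places the carbonyl oxygen and the amino-bearing alkene carbon at the two ends of a chain of four atoms. The new bond is C1-O9, which joins those two ends. C6-C1 drops to a single bond, C3-C6 rises to a double bond, and C3-O9 drops to a single bond. What is new in the product is a four-membered ring of three carbons and one oxygen, with a carbon-carbon double bond inside it. C1 now bears O9, its amino group and a hydrogen and is drawn as a stereocentre; C3 now bears O9 and its amino group on the double bond to C6, and C6 bears the methyl group. The geometries come from B3LYP-D3(BJ)/def2-SVP; the barriers, electronic energies in the gas phase, count from the minimum at the reactant end of the path. This step's barrier is 43.2 kcal/mol at B3LYP/def2-SVP and 44.0 kcal/mol at B3LYP-D3(BJ)/def2-SVP: it moves by +0.8 kcal/mol. In its class, 123 steps computed alike, the same change comes to +0.3 kcal/mol in the median and to between -0.2 kcal/mol and +0.7 kcal/mol in eight of ten: this step lies over the upper end of that span. The class's median move is small, +0.3 kcal/mol, so it is the allowance that counts; what carries over to a next step computed alike is the barrier at B3LYP/def2-SVP plus the class's median, with an allowance of 0.5 kcal/mol, as an estimate of the barrier at B3LYP-D3(BJ)/def2-SVP: the sum lay that near in eight of ten or more of the steps counted. Taken as it is, this step's barrier at B3LYP/def2-SVP misses the one at B3LYP-D3(BJ)/def2-SVP by 0.8 kcal/mol; once the median is added the distance is 0.5 kcal/mol (the sum: 43.5 kcal/mol): within the allowance; the allowance is the greater distance from the median to an end of the span, so a step past the end nearer the median may still lie within it. This step belongs to the 123 steps counted.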